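The six-membered ring of `C[C@H:6]1[CH:4]=[C:7](C2CCCC2)[CH2:5][C:2](=O)[O:3]1` holds five carbons and one oxygen: C2, C4, C5, C6, C7 and O3. C2 is a carbonyl carbon: it carries the exocyclic oxygen and is bonded to the ring oxygen O3 and to the methylene carbon C5, so the ring is a lactone. O3 links C2 to C6, a stereocentre that bears a methyl group and a hydrogen. C6 is also bonded to C4, a carbon with one hydrogen, and C4 is joined to C7 by the double bond of the ring. C7 bears the cyclopentyl group and closes the ring through C5. The products as drawn are the diene `C/[CH:6]=[CH:4]/[C:7](C1CCCC1)=[CH2:5]` and carbon dioxide `O=[C:2]=[O:3]`.

Setting the two sides against each other shows what must change. Carbon dioxide takes C2, its exocyclic oxygen and O3, so these three atoms leave the ring as one unit. For that, C5-C2 breaks and C6-O3 breaks. O3-C2 rises to a double bond, so C2 carries two double bonds to oxygen in the product. The four remaining carbons, C5, C7, C4 and C6, make up an open chain. C5-C7 rises to a double bond and C4-C6 rises to a double bond, while C7-C4 drops to a single bond. The one double bond in the middle of this chain is thus replaced by two at its ends. The methyl group stays on C6, the cyclopentyl group stays on C7, and C5 becomes a methylene end. C6 is a stereocentre no longer. Each of the six ring bonds changes in this step: two break, three gain order and one loses order.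

No structure was relaxed in a solvent: each number there rests on single points at the gas-phase geometries and is set against the gas phase; energies are electronic, at B3LYP-D3(BJ)/def2-SVP, the barrier counted from the minimum at the reactant end of the path; 0.5 kcal/mol or less counts as about the same. In the calculation, the step has a barrier of 32.5 kcal/mol in the gas phase. Acetonitrile lowers the barrier by 3.8 kcal/mol in the conductor-like model and lowers it by 3.0 kcal/mol in SMD. Toluene lowers the barrier by 2.0 kcal/mol in the conductor-like model and lowers it by 1.2 kcal/mol in SMD. Of the two solvents in the conductor-like model, acetonitrile gives the lower barrier, by 1.8 kcal/mol. The charges are IAO charges. The labelled atoms are the ring carbons C2, C4, C5, C6 and C7 and the ring oxygen O3; at them C5-C2 and C6-O3 break, C5-C7, C4-C6 and O3-C2 rise to double bonds, and C7-C4 drops to a single bond. Signs aside, the labelled atoms bear 0.21 e more charge at the transition state than at the reactant end of the path. Of every 100 of the 2,962 steps computed alike whose labelled atoms bear over 0.10 e more charge, signs aside, at the transition state, acetonitrile in the conductor-like model lowers the barrier in 71, leaves it about the same in 20 and raises it in 9: this step is one of the 71 with the lower barrier; in SMD acetonitrile lowers this step's barrier.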